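The forecaster could see the two drawn structures, `C[O:4][CH:1](C)[NH:5][N:7](C)N` and `CONC(C)N(C)N`, the list of bonds that change, the method and the medium. No geometry, no energy and no bond order of the saddle point was in view.

What do the structures say by themselves? C1 carries a methyl group, the methoxy oxygen O4 and the nitrogen N5. N5 is joined to N7, which bears a methyl group and a terminal amino group. In the product, O4 sits on N5 and C1 is joined to N7. C1-O4 and N7-N5 break, while C1-N7 and N5-O4 form. The reacting atoms C1, O4, N5 and N7 make a ring of four atoms at the transition state.

How high would the barrier be? The forecaster reasoned that a four-centre exchange offers poor overlap for both new bonds, and it reasoned that no catalyst eases the swap. It thought that the lone pair on N5 could push electron density toward C1 as the carbon-oxygen bond stretches, which should ease that loosening somewhat. It pictured O4 attacking N5 while N7 departs, and it judged N7 a tolerable leaving group. Substitution at nitrogen inside so small a ring should still be costly, in the forecaster's view. The barrier was expected to be that of a demanding gas-phase process.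

Where on the path would the saddle point sit? The forecaster assumed that the breaking and forming bonds are of like strength and that the reaction would come close to thermoneutral. The transition state should therefore be central. Both partial bonds at C1 were expected to be long, and the forming carbon-nitrogen bond was guessed to be the longer of the two.

Now to the calculation, beginning with geometry. In the reactant minimum the optimised structure has C1-O4 at 1.41 Å at the reactant end of the path and N7-N5 at 1.39 Å. The carbon-nitrogen contact comes next: the saddle point shows C1-N7 at 1.61 Å at the transition state. On this distance, the forecast of 2.05 Å for C1-N7 came out 0.44 Å too long. For reference, the product minimum has C1-N7 at 1.45 Å at the product end of the path.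

What of the carbon-oxygen bond? The same structure has C1-O4 at 2.37 Å at the transition state. The forecast of 1.95 Å for C1-O4 came out 0.42 Å too short. The two remaining edges of the ring are N5-O4 at 2.33 Å and N7-N5 at 1.53 Å.

How far has each bond come? A word on definitions: bond orders are Wiberg bond orders in the IAO basis and charges are IAO charges, at B3LYP-D3(BJ)/def2-SVP. By that count, C1-O4 stands at 91% of its change in bond order at the transition state, and C1-N7 stands at 70% of its change in bond order. For the other pair, N7-N5 stands at 20% of its change in bond order, and N5-O4 stands at 3% of its change in bond order. Over the whole set, the four forming and breaking bonds have made 46% of their change in bond order on average. As to the position of the saddle point, the blind forecast that the transition state would be central holds: the transition state is central.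

Where does the charge go? On the oxygen the analysis finds a charge of -0.40 e on O4 at the reactant end of the path and a charge of -0.73 e on O4 at the transition state. The carbon has a charge of 0.21 e on C1 at the reactant end of the path and a charge of 0.19 e on C1 at the transition state.

What does the step cost? The convention for the energies: what follows is electronic energy at ωB97M-V/def2-TZVP on geometries from B3LYP-D3(BJ)/def2-SVP in the gas phase wherever nothing else is named, with each barrier counted from the minimum at the reactant end of the path. Between the two minima the calculation finds a reaction energy in electronic energy between the minima at the two ends of the path at ωB97M-V/def2-TZVP//B3LYP-D3(BJ)/def2-SVP in the gas phase that comes to 12.2 kcal/mol. At this level the reaction is more uphill than the forecaster's guess of close to thermoneutral. The climb to the four-membered saddle point is a barrier in electronic energy above the minimum at the reactant end of the path at ωB97M-V/def2-TZVP//B3LYP-D3(BJ)/def2-SVP in the gas phase that comes to 88.4 kcal/mol. Against that figure, the blind forecast of 52.0 kcal/mol for the barrier in electronic energy above the minimum at the reactant end of the path at ωB97M-V/def2-TZVP//B3LYP-D3(BJ)/def2-SVP in the gas phase came out 36.4 kcal/mol too low.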